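Read from the drawn structures, the diene `CO[C:4]1=[CH:6]C[CH:3]=[CH:7]1` is a five-membered ring with a methoxy group on C4, one of the two inner carbons of its diene unit. The ends of that unit, C6 and C3, are joined through the ring's methylene carbon. The partner `[CH2:5]=[CH:1]C#N` carries a cyano group on C1, while C5 is an unsubstituted methylene end. In the product `CO[C:4]1=[CH:7][C@@H:3]2[CH2:5][C@@H:1](C#N)[C@H:6]1C2`, C6-C1 forms and C3-C5 forms. C6-C4, C7-C3 and C1-C5 each drop to a single bond, and C4-C7 rises to a double bond. The cyano-bearing carbon thus ends up bonded to the ring carbon next to the methoxy-bearing one. The reacting atoms form a ring of six at the transition state, and the path treated is the exo one.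

The forecaster reasoned that the methoxy group would act as a donor into the diene and the cyano group as an acceptor on the alkene. It reasoned that the two partners should therefore suit each other electronically. With a cyclic diene already fixed in the reactive shape, the forecaster expected an easy climb. It also expected a strongly energy-releasing step, arguing that two pi bonds would be traded for two sigma bonds.

A word on convention comes before any energy: barriers are counted from the separated molecules; unless something else is named they are given in electronic energy, in the gas phase, at ωB97M-V/def2-TZVP//B3LYP-D3(BJ)/def2-SVP. For the saddle point the calculation finds a barrier of 15.2 kcal/mol in electronic energy above the separated molecules at ωB97M-V/def2-TZVP//B3LYP-D3(BJ)/def2-SVP in the gas phase. On this height, the blind forecast of 15.0 kcal/mol for the barrier in electronic energy above the separated molecules at ωB97M-V/def2-TZVP//B3LYP-D3(BJ)/def2-SVP in the gas phase came out 0.2 kcal/mol too low, which counts as a hit. The product side is described by a reaction energy in electronic energy between the separate, relaxed molecules of the two sides at ωB97M-V/def2-TZVP//B3LYP-D3(BJ)/def2-SVP in the gas phase that comes to -32.7 kcal/mol. The blind forecast of -34.0 kcal/mol for the reaction energy in electronic energy between the separate, relaxed molecules of the two sides at ωB97M-V/def2-TZVP//B3LYP-D3(BJ)/def2-SVP in the gas phase came out 1.3 kcal/mol too low, which counts as a hit.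

The same saddle point can also be referred to the complex that the two molecules form, which gives a barrier of 20.3 kcal/mol in electronic energy above the complex of the two partners at ωB97M-V/def2-TZVP//B3LYP-D3(BJ)/def2-SVP in the gas phase. At the geometry's own level, counted from the complex of the two partners the barrier in electronic energy at B3LYP-D3(BJ)/def2-SVP in the gas phase is 6.8 kcal/mol higher than counted from the separated molecules. One caution: in a basis of this size each partner borrows the other's basis functions once the two are close, which lowers the complex and the transition state by a few kcal/mol against the separated molecules (basis-set superposition).

Next comes the choice of method on fixed structures: on the geometries optimised at B3LYP-D3(BJ)/def2-SVP, the saddle point's and those of the minima on both sides, the barrier in electronic energy above the separated molecules in the gas phase comes to 9.5 kcal/mol at B3LYP-D3(BJ)/def2-SVP, 14.9 kcal/mol at ωB97X-D/6-311+G(d,p), 13.2 kcal/mol at ωB97X-D/def2-SVP and 15.2 kcal/mol at ωB97M-V/def2-TZVP. Against the geometry's own level, going from B3LYP-D3(BJ)/def2-SVP to ωB97X-D/def2-SVP//B3LYP-D3(BJ)/def2-SVP, in electronic energy in the gas phase, raises the barrier, counted from the separated molecules, by 3.7 kcal/mol. With the other basis set, going from B3LYP-D3(BJ)/def2-SVP to ωB97X-D/6-311+G(d,p)//B3LYP-D3(BJ)/def2-SVP, in electronic energy in the gas phase, raises the barrier, counted from the separated molecules, by 5.4 kcal/mol.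

The medium remains. For the apolar solvent, going from the gas phase to the SMD (solvation model based on density) continuum model of toluene at B3LYP-D3(BJ)/def2-SVP, in electronic energy, moves the barrier, counted from the separated molecules, by 0.7 kcal/mol, which counts as about the same. For the polar one, going from the gas phase to the SMD (solvation model based on density) continuum model of acetonitrile at B3LYP-D3(BJ)/def2-SVP, in electronic energy, moves the barrier, counted from the separated molecules, by 0.4 kcal/mol, which counts as about the same.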